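Four bonds are at stake in `O=[c:1]1[o:7][n:6][c:2](-[c:8]2cccc(-c3cc(F)cc(F)c3)c2)[o:5]1>>O=[C:1]=[O:7].Fc1cc(F)cc(-c2ccc[c:8]([N:6]=[C:2]=[O:5])c2)c1`: C8-N6 has to form, and C8-C2, N6-O7 and C1-O5 have to break. The reactant holds a five-membered ring made of C1, O7, N6, C2 and O5, which is two carbons, two oxygens and one nitrogen. C1 carries an exocyclic carbonyl oxygen and is bonded to both ring oxygens, O5 and O7. C2 is bonded to O5, has a double bond to the ring nitrogen N6 as drawn, and bears the aryl group through C8. N6 and O7 are joined by a single bond between two heteroatoms. The aryl group is a phenyl ring with a difluorophenyl ring meta to C8, and the two fluorines stand meta to the link between the two aryl rings.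

Now trace the atoms to the right side. C1, O7 and the unlabelled carbonyl oxygen leave as carbon dioxide: C1-O5 breaks, N6-O7 breaks, and O7-C1 rises to a double bond. The atoms that remain are N6, C2 and O5. C2-O5 rises to a double bond, while the carbon-nitrogen double bond is drawn on both sides, and these three atoms make up the isocyanate unit. C8-C2 breaks and C8-N6 forms, so C8 passes from C2 to the neighbouring atom N6. Of the three bonds that break, two lie in the ring and one joins the ring to the aryl group. No second reactant appears on the left: every atom of the two products comes from the one ring compound, and no atom on either side carries a formal charge. How high is the saddle point between these two ends?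

Energies are electronic, at B3LYP-D3(BJ)/def2-SVP; the barrier is counted from the minimum at the reactant end of the path; each number in a solvent rests on single points at the gas-phase geometries and is set against the gas phase; 0.5 kcal/mol or less counts as about the same. The calculation gives this step a barrier of 42.3 kcal/mol in the gas phase. Acetonitrile lowers the barrier by 0.5 kcal/mol in the conductor-like model and lowers it by 0.6 kcal/mol in SMD: the first counts as about the same as in the gas phase. Toluene lowers the barrier by 0.3 kcal/mol in the conductor-like model and lowers it by 0.2 kcal/mol in SMD: both count as about the same as in the gas phase. Acetonitrile and toluene leave the barrier about where the other does, 0.2 kcal/mol apart, both in the conductor-like model. Charges are IAO charges. The labelled atoms are the ring atoms C1, O7, N6, C2 and O5 and the aryl carbon C8, and at them C8-N6 forms, C8-C2, N6-O7 and C1-O5 break, and C2-O5 and O7-C1 rise to double bonds. At the transition state the labelled atoms bear 0.37 e more charge, signs aside, than at the reactant end of the path. Of every 100 steps computed alike whose labelled atoms bear over 0.10 e more charge, signs aside, at the transition state, acetonitrile in the conductor-like model lowers the barrier in 62, leaves it about the same in 21 and raises it in 17: this step is one of the 21 with about the same barrier; in SMD acetonitrile lowers this step's barrier.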